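`CC(=O)[CH:2]=[N+:3]=[N-:7].C[C:5](CO)=[CH2:8]`

What happens when this diazo compound meets the alkene, and how high is the barrier to it?

The bonds change in a ring of five reacting atoms at the transition state, C2, N3, N7, C8 and C5, and the reaction as drawn is `CC(=O)[CH:2]=[N+:3]=[N-:7].C[C:5](CO)=[CH2:8]>>CC(=O)[C@H:2]1[N:3]=[N:7][CH2:8][C@@:5]1(C)CO`.

Take the diazo partner on its own. Its carbon C2 carries one hydrogen and an acetyl group, and a chain of two nitrogens runs off it: N3 in the middle bears the formal positive charge, and N7 at the end bears the formal negative one. The other partner is an alkene. C5 carries a methyl group and a hydroxymethyl group, and C8 is its methylene end.

Now read the product against these two. C2-C5 forms, so the acetyl-bearing carbon ends up joined to the carbon with the methyl and hydroxymethyl groups. N7-C8 forms as well, so the end nitrogen is joined to the methylene carbon. C2-N3 drops to a single bond, and C5-C8 drops to a single bond. N3-N7 is drawn double on both sides of the arrow, and the two formal charges are gone from the product as drawn.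

The product holds a ring of five atoms, three carbons and two adjacent nitrogens, and every atom of both partners stays in it. C2 keeps its hydrogen and its acetyl group, C5 keeps its methyl and hydroxymethyl groups, and both are stereocentres as drawn. The ketone and the hydroxyl group stand outside the ring. All of this happens in the same step, through one transition state.

Each number in a solvent rests on single points at the gas-phase geometries, in electronic energy at B3LYP-D3(BJ)/def2-SVP, and is set against the gas phase; the barrier is counted from the complex of the two partners; up to 0.5 kcal/mol counts as about the same.

For this step the calculation finds a barrier of 26.3 kcal/mol in the gas phase.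

In the conductor-like model acetonitrile lowers the barrier by 0.1 kcal/mol and toluene lowers it by 0.1 kcal/mol: both count as about the same as in the gas phase.

In SMD acetonitrile lowers the barrier by 1.2 kcal/mol and toluene lowers it by 0.8 kcal/mol.

Between the conductor-like model and SMD the barrier differs most for acetonitrile: by 1.1 kcal/mol, SMD's being the lower.

Charges are IAO charges.

The labelled atoms are the acetyl-bearing carbon C2, the nitrogens N3 and N7, the substituted alkene carbon C5 and the methylene carbon C8, and at them C2-C5 and N7-C8 form and C2-N3 and C5-C8 drop to a single bond.

At the transition state the labelled atoms bear 0.25 e less charge, signs aside, than at the reactant end of the path.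

Take 100 steps computed alike whose labelled atoms bear over 0.10 e less charge, signs aside, at the transition state: acetonitrile in the conductor-like model lowers the barrier in 31 of them, leaves it about the same in 36 and raises it in 33; this step is among the 36 with about the same barrier; in SMD acetonitrile lowers this step's barrier.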